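In `O=[C:2]=[CH:3]Cl.O=[N+]([O-])c1cccc([CH:4]=[O:9])c1>>O=[N+]([O-])c1cccc([C@@H:4]2[C@@H:3](Cl)[C:2](=O)[O:9]2)c1`, the bonds to be made are C3-C4 and C2-O9. As drawn, from left to right, this step is a [2+2] cycloaddition of a ketene with a carbonyl compound to a beta-lactone. The left side holds two separate molecules. One is chloroketene, in which C2 is the central carbon of a cumulated unit, doubly bonded to an oxygen on one side and to C3 on the other. C3 carries one hydrogen and one chlorine. The other molecule is meta-nitrobenzaldehyde, a benzene ring bearing a nitro group and, meta to it, a formyl group. The carbon of that formyl group is C4, which carries one hydrogen, and its oxygen is O9. The right side holds one molecule, with all the atoms of both partners. Its core is a four-membered ring of three carbons and one oxygen. The new C3-C4 bond joins the chlorine-bearing carbon of the ketene to the former aldehyde carbon, and the new C2-O9 bond joins the central ketene carbon to the former aldehyde oxygen. The drawing marks no bond as broken outright. Instead, C3-C2 drops to a single bond, and C4-O9 drops to a single bond. In the product, C2 is the lactone carbonyl carbon, bonded to its outer oxygen, to C3 and to O9. C3 bears hydrogen, chlorine, C2 and C4. C4 bears hydrogen, the nitro-substituted benzene ring, C3 and O9. C3 and C4 are both stereocentres, and the product is drawn with a defined configuration at each. Both levels are run on one set of geometries, from B3LYP-D3(BJ)/def2-SVP; reaction energies are differences between the separate, relaxed molecules of the two sides; the energies are electronic, in the gas phase. The reaction energy of this step is -33.1 kcal/mol at B3LYP-D3(BJ)/def2-SVP, -27.7 kcal/mol at B3LYP-D3(BJ)/def2-TZVP: the reaction energy shifts by +5.4 kcal/mol. Among the 383 steps counted for this class, the median shift is +6.3 kcal/mol, with eight of ten between +5.4 kcal/mol and +7.4 kcal/mol; this step is among those counted and lies at the lower end of that span. Given a further step of the class, add 6.3 kcal/mol to the value at B3LYP-D3(BJ)/def2-SVP, and the result estimates its reaction energy at B3LYP-D3(BJ)/def2-TZVP, give or take 1.1 kcal/mol, as far as that span reaches from the median; that margin is on the change of level alone. Applied to this step, the rule turns -33.1 kcal/mol into -26.8 kcal/mol (plus 6.3 kcal/mol), against -27.7 kcal/mol at B3LYP-D3(BJ)/def2-TZVP; the difference, 0.9 kcal/mol, is inside the margin.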